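A forecaster gets the structures, the bonds that change, the level and the medium; every computed number stays hidden from it. The reaction as drawn is `C[C:4](C)(/[CH:7]=[CH:9]/CC#N)[O:2][C:1]#[N:6]>>C[C:4](C)=[CH:7][C@H:9](CC#N)[N:6]=[C:1]=[O:2]`. As drawn, from left to right, this step is a [3,3]-sigmatropic rearrangement of an allylic cyanate or thiocyanate to an isocyanate or isothiocyanate.

In the reactant, C4 bears two methyl groups and O2. O2 links C4 to C1, and C1 is triply bonded to N6. C4 is also bonded to C7, C7 is double-bonded to C9, and C9 carries a cyanomethyl group. In the product, N6 is bonded to C9, C1 stands between N6 and O2 with a double bond to each, and C4 is double-bonded to C7. C9 has become a stereocentre. N6-C9 forms and O2-C4 breaks. Along the same chain, C7-C9 drops to a single bond, C4-C7 rises to a double bond, C1-O2 rises to a double bond, and N6-C1 goes from a triple to a double bond. The reacting atoms O2, C1, N6, C9, C7 and C4 form a ring of six atoms at the transition state.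

What can be reasoned from this alone? The forecaster reasoned that the cumulated nitrogen-carbon-oxygen unit would be far more stable than the oxygen-bound nitrile, so the step should run strongly downhill. That driving force should ease the forward climb. The forecaster expected a further easing from the alkene forming between C4 and C7. The tertiary carbon C4 should also let the transition state take on dissociative, ion-pair-like character. The forecaster pictured positive charge on C4 stabilized by the two methyl groups, and it pictured negative charge spread over the cyanate fragment. Such character should loosen both partial bonds. The forecaster expected O2-C4 to stretch beyond its resting length, while N6-C9 would still be long. It judged the balance of the two bonds good enough to call the position of the transition state central. The forecaster concluded with a figure for the barrier and a length for each of the two bonds.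

From here on the numbers belong to the calculation, and energies are given in electronic energy at ωB97M-V/def2-TZVP//B3LYP-D3(BJ)/def2-SVP in the gas phase and a barrier is counted from the reactant at its lowest located minimum, unless something else is named. The calculation gives a -23.8 kcal/mol reaction energy in electronic energy between the reactant and the product, each at its lowest located minimum at ωB97M-V/def2-TZVP//B3LYP-D3(BJ)/def2-SVP in the gas phase. Between the two ends lies a transition state with a single imaginary frequency of 207i cm-1. Its height comes out as a barrier of 16.1 kcal/mol in electronic energy above the reactant at its lowest located minimum at ωB97M-V/def2-TZVP//B3LYP-D3(BJ)/def2-SVP in the gas phase. The blind forecast of 21.0 kcal/mol for the barrier in electronic energy above the reactant at its lowest located minimum at ωB97M-V/def2-TZVP//B3LYP-D3(BJ)/def2-SVP in the gas phase was 4.9 kcal/mol too high.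

Geometry comes next, beginning with the bond that breaks. The reactant starts out with O2-C4 measuring 1.51 Å at the reactant end of the path. The optimised structure has O2-C4 measuring 2.11 Å at the transition state. For this bond, the forecast of 2.00 Å for O2-C4 was 0.11 Å too short, which counts as a hit. The bond that forms is present in the product, with N6-C9 measuring 1.46 Å at the product end of the path. The saddle structure carries N6-C9 measuring 2.49 Å at the transition state. The forecast of 2.30 Å for N6-C9 was 0.19 Å too short.

The electron distribution is the next question, and charges are IAO charges and bond orders are Wiberg bond orders in the IAO basis, at B3LYP-D3(BJ)/def2-SVP. The same structure shows O2-C4 with a bond order of 0.28 at the transition state and N6-C9 with a bond order of 0.15. Elsewhere in the ring stand C1-O2 with a bond order of 1.52 and N6-C1 with a bond order of 2.39. Alongside them stand C4-C7 with a bond order of 1.31 and C7-C9 with a bond order of 1.60. Among the charges, the reactant has N6 with a charge of -0.33 e at the reactant end of the path, and the saddle structure has N6 with a charge of -0.44 e at the transition state. For the other heteroatom of the ring, the reactant has O2 with a charge of -0.31 e at the reactant end of the path, and the saddle structure has O2 with a charge of -0.42 e at the transition state.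

How far have the two bonds come? O2-C4 stands at 65% of its change in bond order, and N6-C9 stands at 15% of its change in bond order. The two forming and breaking bonds have made 40% of their change in bond order on average. As for the motion across the barrier, of the stretching of the two forming and breaking bonds in the imaginary mode, O2-C4 makes up 59%. Along the path N6-C9 lags behind O2-C4, and the path runs in one stage. On the position of the saddle point, the blind forecast that the transition state would be central holds: the saddle point is central.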